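Let us put both molecules on the board and read them before any energy comes in. The one partner is `CC[C:3]#[N+:5][CH2-:9]`: a chain of three reacting atoms, C3, N5 and C9. C3 carries an ethyl group and is drawn with a triple bond to N5. N5 has the formal positive charge, and C9 is a methylene end with the formal negative charge. The other partner is `CS[CH:4]=[CH2:8]`, an alkene whose C4 bears a methylthio group, while C8 is a plain methylene end.

The product is `CC[C:3]1=[N:5][CH2:9][CH2:8][C@H:4]1SC`. We see that C3-C4 forms and that C9-C8 forms, so a ring of five atoms closes. In that ring the ethyl-bearing carbon stands next to the carbon with the methylthio group, and the two methylene carbons stand next to each other. C4-C8 drops to a single bond. C4 is now a stereocentre, with sulfur, hydrogen and two different ring carbons on it. The carbon-nitrogen triple bond of the chain is drawn as a double bond in the ring.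

That is what the drawings tell us. What they leave open is the energy. How high is the saddle point between the two free molecules and the ring? And how far does the answer depend on the level we ask?

We need a convention here: energies are given in electronic energy at B3LYP-D3(BJ)/def2-SVP in the gas phase, unless something else is named, and a barrier is counted from the separated molecules. All structures, the saddle point and the minima on both sides of it, were optimised at B3LYP-D3(BJ)/def2-SVP, and each other level is a single point on those structures.

We begin with the geometry's own level, where the calculation finds a barrier of 4.2 kcal/mol in electronic energy above the separated molecules at B3LYP-D3(BJ)/def2-SVP in the gas phase. For the ring closure as a whole we have a reaction energy in electronic energy between the separate, relaxed molecules of the two sides at B3LYP-D3(BJ)/def2-SVP in the gas phase that comes to -72.0 kcal/mol.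

Next we keep the name of the functional and take the other basis set, now with no dispersion term in the name. The single points yield a barrier of 11.0 kcal/mol in electronic energy above the separated molecules at B3LYP/6-31G(d)//B3LYP-D3(BJ)/def2-SVP in the gas phase. In terms of the shift, set against B3LYP-D3(BJ)/def2-SVP, B3LYP/6-31G(d)//B3LYP-D3(BJ)/def2-SVP raises the barrier, counted from the separated molecules, by 6.8 kcal/mol, both in electronic energy in the gas phase. Across the whole step we get a reaction energy in electronic energy between the separate, relaxed molecules of the two sides at B3LYP/6-31G(d)//B3LYP-D3(BJ)/def2-SVP in the gas phase that comes to -67.2 kcal/mol.

Now we turn to another functional. Here the step has a barrier of 7.9 kcal/mol in electronic energy above the separated molecules at M06-2X/def2-TZVP//B3LYP-D3(BJ)/def2-SVP in the gas phase. Set against B3LYP-D3(BJ)/def2-SVP, M06-2X/def2-TZVP//B3LYP-D3(BJ)/def2-SVP raises the barrier, counted from the separated molecules, by 3.7 kcal/mol, both in electronic energy in the gas phase. The ring closure comes with a reaction energy in electronic energy between the separate, relaxed molecules of the two sides at M06-2X/def2-TZVP//B3LYP-D3(BJ)/def2-SVP in the gas phase that comes to -73.5 kcal/mol.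

One level remains on our board. What does it say of the same saddle point? We read a barrier of 7.5 kcal/mol in electronic energy above the separated molecules at ωB97X-D/6-311+G(d,p)//B3LYP-D3(BJ)/def2-SVP in the gas phase. For the two sides of the step there is a reaction energy in electronic energy between the separate, relaxed molecules of the two sides at ωB97X-D/6-311+G(d,p)//B3LYP-D3(BJ)/def2-SVP in the gas phase that comes to -78.1 kcal/mol. As for the shift, set against B3LYP-D3(BJ)/def2-SVP, ωB97X-D/6-311+G(d,p)//B3LYP-D3(BJ)/def2-SVP raises the barrier, counted from the separated molecules, by 3.3 kcal/mol, both in electronic energy in the gas phase.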